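`C[C@:6]12NC[N@@+:3]1(O)[CH-:9]2`

The bonds at stake are N3-C6 and C6-C9, in the reaction `C[C@:6]12NC[N@@+:3]1(O)[CH-:9]2>>C[C:6]1=[CH:9][N:3](O)CN1`. Sorted by what happens to the bonds, this step stands with steps that start from one molecule, from a public data set, recomputed at one level, in which likewise a carbon-nitrogen bond breaks and a carbon-carbon single bond becomes a double bond. The sorting looks at the changing bonds and at which of them share an atom, at nothing beyond in the molecule; the members hold up to 10 non-hydrogen atoms.

The reactant is one bicyclic molecule whose two rings share the N3-C6 bond. One ring has three members: N3, C6 and C9. The other ring has four members: N3, C6, a ring nitrogen that carries one hydrogen, and a methylene carbon. N3 has four neighbours, namely C6, C9, the methylene carbon and the oxygen of a hydroxyl group, and it bears a formal positive charge. C9 has three neighbours, namely N3, C6 and one hydrogen, and it bears a formal negative charge. C6 has four neighbours as well: N3, C9, the ring nitrogen and a methyl group.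

In the step, N3-C6 breaks and C6-C9 rises to a double bond. What is new in the product is a single five-membered ring that holds this double bond. N3 is now a neutral nitrogen bearing the hydroxyl group, C9 a neutral ring carbon with its one hydrogen, and C6 a ring carbon bearing the methyl group.

In this class one molecule passes through the saddle point; its barriers here are measured from the minimum at the reactant end of the path, at B3LYP-D3(BJ)/def2-SVP, on that level's own geometries and harmonic frequencies, the gas ideal at 1 atm, 298.15 K. Zero-point energy, thermal enthalpy and entropy all change on the way up; the first two changes, and minus the temperature times the third, make the electronic barrier a free energy of activation. This step's barrier is 9.9 kcal/mol in electronic energy and 8.4 kcal/mol in free energy: a correction of -1.5 kcal/mol. The class is counted over 74 steps: their median correction is -1.0 kcal/mol, and four in five of them fall between -1.6 kcal/mol and -0.5 kcal/mol; the step told here lies inside that range. To estimate a further step of this class, take 1.0 kcal/mol off its electronic barrier and expect to be within 0.6 kcal/mol, as for at least four in five counted steps. 9.9 kcal/mol less 1.0 kcal/mol leaves 8.9 kcal/mol; computed: 8.4 kcal/mol; the gap, 0.5 kcal/mol, lies inside the margin.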